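`[CH:2](=[N:7]/c1ccc(cc1)F)/c1c2ccccc2sc1-c1cccc(Cl)c1.C1CCC[C:11]([N:3]2CCC[C@H]2[C:1]([OH:10])=O)=[CH:8]1`

A: C2 carries one hydrogen and a benzothiophene ring, which has a chlorophenyl group on the neighbouring ring carbon. N7 carries a fluorophenyl ring. In the other molecule C8 is a ring carbon of a cyclohexene, doubly bonded to C11, and C11 sits on the ring nitrogen N3. The ring carbon next to N3 bears the carboxylic acid, with C1 as its carbon and H10 on O10.

B: Write the step out.

A: As drawn, the substrate meets the cyclohexanone proline enamine: `[CH:2](=[N:7]/c1ccc(cc1)F)/c1c2ccccc2sc1-c1cccc(Cl)c1.C1CCC[C:11]([N:3]2CCC[C@H]2[C:1]([OH:10])=O)=[CH:8]1>>c1(F)ccc(cc1)[NH:7][C@H:2]([C@@H:8]1CCCC/[C:11]1=[N+:3]1/CCC[C@H]1[C:1]([O-:10])=O)c1c2ccccc2sc1-c1cc(ccc1)Cl`. In kind, the step is an addition of a proline enamine to an imine.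

B: Which bonds change?

A: C2-C8 forms, N7-H10 forms and H10-O10 breaks. C11-C8 drops to a single bond, N3-C11 turns into a double bond and N7-C2 becomes single. In the product N3 carries a positive charge and O10 a negative one.

B: What would one guess from the drawings alone?

A: The forecaster reasoned that the aromatic surfaces would hold the two partners together by dispersion. It expected the contact between acid and imine to add further binding. The forecaster thought the climb itself would carry a cost at the imine carbon as the proton moves and charge separates. It expected the binding to offset much of that climb.

B: And the overall balance?

A: The forecaster judged that swapping two pi bonds for a carbon-carbon sigma bond should pay. It expected the move of the proton from oxygen to nitrogen to help too. Charges in the product should carry a penalty, and close ion pairing should recover much of it. The step should then run downhill overall.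

B: How high is the barrier?

A: Numbers mean gas-phase electronic energy, counted from the separated molecules, unless noted. The origin of geometries and energies is the neural network potential OrbMol v2. The computation shows a 3.1 kcal/mol barrier above the separate molecules, in electronic energy. The blind guess of 5.0 kcal/mol for the barrier in electronic energy above the separated molecules turned out 1.9 kcal/mol too high. The path was followed from one starting conformer.

B: What does free energy do?

A: Low modes after Grimme work like this: each vibration's entropy lies between that of a harmonic oscillator and that of a free rotor, the softer the vibration the closer to the rotor, while zero-point energy and enthalpy stay harmonic. Next comes a 19.4 kcal/mol barrier above the separated molecules, in free energy (298 K, 1 atm, low modes treated after Grimme). Free energy in place of electronic energy raises the barrier measured from the isolated molecules by 16.3 kcal/mol.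

B: Where else can the count begin?

A: The other zero gives a 17.8 kcal/mol barrier above the complex of the two partners, in electronic energy. The electronic barrier is 14.7 kcal/mol higher from the complex of both partners than from the isolated molecules. Its free-energy counterpart is an 18.5 kcal/mol barrier above the complex of the two partners, in free energy.

B: And the product?

A: This step has a reaction energy that comes to -11.5 kcal/mol between the separate, relaxed molecules of the two sides, in electronic energy. The blind forecast of -12.0 kcal/mol for the reaction energy in electronic energy between the isolated, relaxed molecules of both sides proved 0.5 kcal/mol too low. The calculation also reports a reaction energy that comes to 3.2 kcal/mol between the path's two minima (from the complex, not from the separated molecules), in electronic energy. The potential imitates ωB97M-V/def2-TZVPD. To match DFT on similar steps, the energy of the saddle point was lowered by three tenths of a kcal/mol.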